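Nothing here is taken on trust, so start at the reactant end of the path, with what the drawing itself can vouch for: `O=[N+]([O-])/[C:8](=[CH:3]\COC[CH:2]=[CH2:7])[CH:4]=[CH2:5]>>O=[N+]([O-])[C:8]1=[CH:4][CH2:5][CH2:7][C@H:2]2COC[C@H:3]21`. The step drawn here, read from left to right, is an intramolecular Diels-Alder reaction.

Read the left side atom by atom. C8 carries the nitro group, whose nitrogen bears a formal positive charge and one of whose oxygen atoms bears a formal negative charge. C8 is double-bonded to C3 and single-bonded to C4, and C4 is double-bonded to the terminal carbon C5. From C3 a tether runs through a methylene group, an oxygen atom and a second methylene group to C2, and C2 is double-bonded to the terminal carbon C7. The reactant holds no ring.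

The right side makes its demands plainly. Two bonds form, C3-C2 and C5-C7. As drawn, C3-C8, C4-C5 and C2-C7 each drop to a single bond, and C8-C4 rises to a double bond. The product as drawn holds a six-membered ring fused to a five-membered ring, and the five-membered ring contains the oxygen atom. The nitro group stays on the six-membered ring, on a carbon of its remaining double bond. The two carbons shared by the rings are C2 and C3.

A drawing carries no energies and no distances, and for those the calculation has to be questioned. What follows is electronic energy at B3LYP-D3(BJ)/def2-SVP in the gas phase, with each barrier counted from the minimum at the reactant end of the path, wherever nothing else is named. Further, by bond order is meant the Wiberg bond order in the IAO basis.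

A sceptic begins with the atoms that must bond. What separates C3 from C2, and C5 from C7, at the opening of the stretch? The point at 3% of the stretch of the path in which the bonds change has an electronic energy at B3LYP-D3(BJ)/def2-SVP in the gas phase of 9.6 kcal/mol above the minimum at the reactant end of the path, with 2.68 Å for C3-C2 (bond order 0.06), 2.69 Å for C5-C7 (0.07).

Now the saddle point itself. Where does the transition state lie? The transition state is reached at 43% of the stretch of the path in which the bonds change. Does that per cent alone say how far the bonds have come? Judged by how far the bond changes have come at the transition state, 35% on average (under 40% early, over 60% late), the transition state is early; the per cent of the stretch says where it lies on the way, which is another measure. The path has a single stage. At the saddle point the ring fusion is cis.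

How high is that transition state? The calculation puts it at a 19.3 kcal/mol barrier at B3LYP-D3(BJ)/def2-SVP in the gas phase, in electronic energy, above the minimum at the reactant end of the path. Beside it stands a 24.2 kcal/mol barrier at ωB97M-V/def2-TZVP//B3LYP-D3(BJ)/def2-SVP in the gas phase, in electronic energy, above the minimum at the reactant end of the path.

What has become of C3-C2 and C5-C7 at the close of the stretch? The point at 100% of the stretch of the path in which the bonds change has an electronic energy at B3LYP-D3(BJ)/def2-SVP in the gas phase of 25.8 kcal/mol below the minimum at the reactant end of the path, with 1.70 Å for C3-C2 (bond order 0.91), 1.59 Å for C5-C7 (0.97). The path goes on beyond the point at 100% of that stretch: the energy there is still 19.4 kcal/mol above the minimum at the product end of the path. The calculation gives a -45.2 kcal/mol reaction energy at B3LYP-D3(BJ)/def2-SVP in the gas phase, in electronic energy, between the minima at the two ends of the path.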